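`CC(=O)/[CH:5]=[N+:4](/C)[O-:9].C1C[CH:2]=[CH:1]1`

The bonds to name are C5-C1 and O9-C2, the two that have to be made in this reaction: `CC(=O)/[CH:5]=[N+:4](/C)[O-:9].C1C[CH:2]=[CH:1]1>>CC(=O)[C@H:5]1[N:4](C)[O:9][C@@H:2]2CC[C@H:1]12`. Go through the drawing with me. C5, N4 and O9 sit in the open chain with the charges on N4 and O9, while C1 and C2 sit in the small ring. C5-N4 drops to a single bond, and C1-C2 drops to a single bond. The charges on N4 and O9 are gone from the product, and a new ring of five atoms has closed through C5, N4, O9, C2 and C1. As drawn, from left to right, this step is a 1,3-dipolar cycloaddition of a nitrone to an alkene. The saddle point we are talking about today has the endo shape, with the acetyl carbonyl group s-trans to the C5-N4 double bond.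

So how high is the climb to that saddle point? And is there one number for it, or does the number move with the kind of energy and with the level? Let us settle the convention. Unless something else is named, barriers are counted from the separated molecules and given in electronic energy, in the gas phase, at ωB97M-V/def2-TZVP//B3LYP-D3(BJ)/def2-SVP. On that convention, the step faces a barrier that comes to 14.2 kcal/mol above the separated molecules, in electronic energy at ωB97M-V/def2-TZVP//B3LYP-D3(BJ)/def2-SVP in the gas phase.

Now walk through the kinds of energy. What happens with zero-point energy? The step then shows a barrier that comes to 15.4 kcal/mol above the separated molecules, in electronic energy with zero-point energy at ωB97M-V/def2-TZVP//B3LYP-D3(BJ)/def2-SVP in the gas phase. At B3LYP-D3(BJ)/def2-SVP in the gas phase, electronic energy with zero-point energy in place of electronic energy raises the barrier, counted from the separated molecules, by 1.2 kcal/mol.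

What is the next kind? The enthalpy of activation is the enthalpy difference between the saddle point and the separated molecules, with the thermal energy and the pressure-volume term included. Here you find a barrier that comes to 14.8 kcal/mol above the separated molecules, in enthalpy at ωB97M-V/def2-TZVP//B3LYP-D3(BJ)/def2-SVP in the gas phase. At B3LYP-D3(BJ)/def2-SVP in the gas phase, enthalpy in place of electronic energy moves the barrier, counted from the separated molecules, by 0.6 kcal/mol: the two values count as about the same.

And free energy? The calculation places the step at a barrier that comes to 27.8 kcal/mol above the separated molecules, in free energy (harmonic, 1 atm) at ωB97M-V/def2-TZVP//B3LYP-D3(BJ)/def2-SVP in the gas phase. At B3LYP-D3(BJ)/def2-SVP in the gas phase, free energy (harmonic, 1 atm) in place of electronic energy raises the barrier, counted from the separated molecules, by 13.6 kcal/mol. What about the treatment of the low modes? That choice gives a barrier that comes to 28.1 kcal/mol above the separated molecules, in free energy (low modes after Grimme, 1 atm) at ωB97M-V/def2-TZVP//B3LYP-D3(BJ)/def2-SVP in the gas phase. Now change the standard state. The harmonic treatment comes to a barrier that comes to 25.9 kcal/mol above the separated molecules, in free energy (harmonic, 1 M) at ωB97M-V/def2-TZVP//B3LYP-D3(BJ)/def2-SVP in the gas phase. With the low modes treated as before, you read a barrier that comes to 26.2 kcal/mol above the separated molecules, in free energy (low modes after Grimme, 1 M) at ωB97M-V/def2-TZVP//B3LYP-D3(BJ)/def2-SVP in the gas phase.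

Next, keep the geometries and change the method. Level after level on the same structures (the saddle point and the minima on both sides, from B3LYP-D3(BJ)/def2-SVP), the barrier in electronic energy above the separated molecules in the gas phase reads 10.0 kcal/mol at B3LYP-D3(BJ)/def2-SVP, 12.9 kcal/mol at PBE0-D3(BJ)/def2-TZVP, 13.8 kcal/mol at ωB97X-D/6-311+G(d,p) and 14.2 kcal/mol at ωB97M-V/def2-TZVP. Take the geometry's own level as your reference. Going from B3LYP-D3(BJ)/def2-SVP to PBE0-D3(BJ)/def2-TZVP//B3LYP-D3(BJ)/def2-SVP, in electronic energy in the gas phase, raises the barrier, counted from the separated molecules, by 2.9 kcal/mol. Going from B3LYP-D3(BJ)/def2-SVP to ωB97X-D/6-311+G(d,p)//B3LYP-D3(BJ)/def2-SVP, in electronic energy in the gas phase, raises the barrier, counted from the separated molecules, by 3.8 kcal/mol.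

Where does the step lead? The step has a reaction energy of -27.5 kcal/mol between the minima at the two ends of the path, in electronic energy at B3LYP-D3(BJ)/def2-SVP in the gas phase. The step has a reaction energy of -33.9 kcal/mol between the minima at the two ends of the path, in electronic energy at ωB97M-V/def2-TZVP//B3LYP-D3(BJ)/def2-SVP in the gas phase.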